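How far along its path does the saddle point of this step lie, and where does that stand among the other steps of its class?

Let us begin with what sits on the reacting atoms in the drawing: `[CH:8]#[N+:9][NH-:5].C[C@@H](C(F)(F)F)[CH:1]=[O:4]>>C[C@@H](C(F)(F)F)[C@@H:1]1[NH:5][N:9]=[CH:8][O:4]1`. The left side holds two molecules. In `[CH:8]#[N+:9][NH-:5]` the carbon C8 carries one hydrogen and no other group. The central nitrogen N9 carries a formal positive charge and no hydrogen, and the end nitrogen N5 carries one hydrogen and a formal negative charge. Those two hydrogens are all this molecule bears. In `C[C@@H](C(F)(F)F)[CH:1]=[O:4]` the carbonyl carbon C1 carries one hydrogen, so this molecule is an aldehyde, and O4 is its carbonyl oxygen. Right next to C1 stands a carbon that bears a methyl group, a trifluoromethyl group and a hydrogen, and that neighbouring carbon is drawn as a stereocentre.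

As drawn, from left to right, this step is a 1,3-dipolar cycloaddition of a nitrile imine to a carbonyl group.

Now take the atoms one at a time. The nitrile imine offers its two ends, C8 and N5, with N9 between them, and the aldehyde offers C1 and O4. C8-O4 is a new bond, joining the carbon end of the nitrile imine to the carbonyl oxygen. N5-C1 is a new bond, joining the end nitrogen to the carbonyl carbon. No bond breaks in the drawing. C8-N9, a triple bond on the left, drops to a double bond. O4-C1 drops to a single bond. The formal charges on N9 and N5 are gone on the right.

The result is `C[C@@H](C(F)(F)F)[C@@H:1]1[NH:5][N:9]=[CH:8][O:4]1`. Read around its ring: C1, N5, N9, C8, O4 and back to C1, five atoms, with one double bond, between C8 and N9. N5 keeps its hydrogen, C8 keeps its hydrogen, and C1 keeps its hydrogen and the side chain with the methyl and trifluoromethyl groups, which comes across unchanged. C1 is now drawn as a second stereocentre, beside the one in the side chain.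

Both new bonds belong to the same step, and at the saddle point the reacting atoms form a ring of five atoms.

At B3LYP-D3(BJ)/def2-SVP in the gas phase: electronic energies, counted from the complex of the two partners; a bond's progress is the share made of its change in Wiberg bond order between the path's two ends. This step's barrier is 10.8 kcal/mol and its reaction energy -44.6 kcal/mol. At the saddle point C8-O4 measures 2.15 Å (bond order 0.24) and N5-C1 measures 2.10 Å (bond order 0.35). 29%: so far, on the mean, the two forming bonds have come at the saddle point; over 54 steps of the class, computed alike, the median is 26%, and the middle eight tenths run from 25% to 29%: this step lies at the upper edge of that span, within a point of its end. Up to a reaction energy of -42.9 kcal/mol, their median, these steps make up the more downhill half, with saddle points at a median of 26%; the other half at 27%: within a point of each other: in this class the two halves do not part; this step is of the more downhill half. Beside two other classes computed alike, from the most downhill on, each with its median reaction energy and the median of how far the bonds have come at its saddle points: this step's class, 54 steps: -42.9 kcal/mol, 26%; a 1,4-shift of a hydrogen from the syn alkyl group of a carbonyl oxide to its end oxygen, 39 steps: -17.0 kcal/mol, 43%; a 1,5-electrocyclisation of a vinyldiazo compound to a 3H-pyrazole, 73 steps: -2.4 kcal/mol, 41%. Within 3 points of the median of this step's class: there lie eight of ten or more of its steps, and so much a next step of the class has to allow for. At the more reliable ωB97M-V/def2-TZVP the median reaction energy for the 1,5-electrocyclisation of a vinyldiazo compound to a 3H-pyrazole would be about -9 kcal/mol in place of -2.4 kcal/mol.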